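`O=[S:3]1(=O)[CH2:8][CH:4]=[CH:7][C@@H:5]1c1cccc(F)c1>>O=[S:3]=O.Fc1cccc(/[CH:5]=[CH:7]\[CH:4]=[CH2:8])c1`

`O=[S:3]1(=O)[CH2:8][CH:4]=[CH:7][C@@H:5]1c1ccoc1>>O=[S:3]=O.c1cc(/[CH:5]=[CH:7]\[CH:4]=[CH2:8])co1`

The two reactions shown share their class: either one, taken from left to right as drawn, is a cheletropic loss of sulfur dioxide from a 3-sulfolene to a diene.

In both the 3-fluorophenyl member and the 3-furyl member, the left-hand side is one molecule, a five-membered ring of one sulfur and four carbon atoms, with two oxygen atoms on the sulfur. The ring runs from S3 through C8, C4, C7 and C5 back to S3, and its carbon-carbon double bond lies between C4 and C7. The right-hand side of each reaction holds two molecules: sulfur dioxide, which keeps S3, and an open-chain diene built on C8, C4, C7 and C5. C8-S3 and C5-S3 break, so the ring opens. C8-C4 rises to a double bond, C7-C5 rises to a double bond, and C4-C7 drops to a single bond. The one group that is changed is the substituent on C5: 3-fluorophenyl in the 3-fluorophenyl member, 3-furyl in the 3-furyl member. On the left-hand side it sits on an atom whose bonds change, C5, which is bonded to S3. On the right-hand side it sits on the same atom, now the end of the diene chain opposite C8. The fluorine and the furan oxygen each lie further off, within that group.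

Either member's reaction energy is a difference between the separate, relaxed molecules of the two sides: right-hand side less left-hand side; the level B3LYP-D3(BJ)/def2-SVP and electronic energy are common to the four reaction energies; lower means further towards the negative; at 1.0 kcal/mol or less apart, two reaction energies are too close to call; the structures of reactants and products were optimised once, in the gas phase, and both media use them. In the gas phase the 3-fluorophenyl member shows a reaction energy of 6.3 kcal/mol, the 3-furyl member one of 5.1 kcal/mol; the 3-furyl member's reaction energy is the lower of the two, by 1.2 kcal/mol. The 3-fluorophenyl member has a reaction energy of 9.7 kcal/mol in a conductor-like polarizable continuum model of acetonitrile, the 3-furyl member one of 8.0 kcal/mol: the 3-furyl member is lower in reaction energy by 1.7 kcal/mol. Run the 3-furyl member's reaction forwards and the 3-fluorophenyl member's backwards, on paper: the energy of that exchange is the 3-furyl member's reaction energy less the 3-fluorophenyl member's. As the medium changes, the 3-fluorophenyl member's reaction energy shifts by +3.4 kcal/mol, the 3-furyl member's by +2.9 kcal/mol; with its sign, the difference is -1.2 kcal/mol before and -1.7 kcal/mol after the change, 0.5 kcal/mol apart. For 365 pairs from 285 reactions of the class, this change of medium shifts a reaction energy by 3.2 kcal/mol and the difference within a pair by 0.5 kcal/mol, median sizes; in eight pairs out of ten the difference changes by at most 0.9 kcal/mol; a lower member is named in the gas phase in 269 pairs; in the conductor-like model of acetonitrile that member stays lower in 258, gives way in none, and the call is too close in 11; this pair was itself counted. On a further pair from this class, the difference in the gas phase is kept as the estimate in the conductor-like model of acetonitrile, with 0.9 kcal/mol either way covering eight cases out of ten; in 258 of the 269 ranked pairs the lower member stays the same; the 0.5 kcal/mol of a difference compares with 3.2 kcal/mol for a reaction energy on its own: at least double; what is measured is the change of medium, not the error of the continuum model. This pair: a change of 0.5 kcal/mol in the difference, within the 0.9 kcal/mol that covers eight pairs in ten; and the 3-furyl member keeps the lower reaction energy from the gas phase to the conductor-like model of acetonitrile.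

How often such an estimate holds was counted on some computed cases of the class; for further cases it may hold less often.

The gas-phase reaction energies are better taken from ωB97M-V/def2-TZVP, which on the same geometries gives +15.9 kcal/mol for the 3-fluorophenyl member and +15.5 kcal/mol for the 3-furyl member.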